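I start with what is drawn. One reaction is `[CH2:2]=[NH+:4][CH2-:3].CCO[C:1]#[CH:6]>>CCO[C:1]1=[CH:6][CH2:2][NH:4][CH2:3]1`. The other is `[CH2:2]=[NH+:4][CH2-:3].COc1ccc([C:1]#[CH:6])cc1>>COc1ccc([C:1]2=[CH:6][CH2:2][NH:4][CH2:3]2)cc1`. The partner `[CH2:2]=[NH+:4][CH2-:3]` stays the same in both. The group on C1 is what differs. C1 gains a bond, and the varied group sits directly on it. In the ethoxy member an oxygen is bonded straight to C1. In the 4-methoxyphenyl member a ring carbon is bonded to C1, and the methoxy group stands across the ring from it. C6 carries a hydrogen in both. Two bonds form, C2-C6 and C3-C1. The product has a five-membered ring holding C1, C6, C2, N4 and C3.

Now I set out what the forecaster thought. The forecaster reasoned that conjugation with the aryl ring would pull the empty orbital of the alkyne down. It reasoned that the methoxy group would work against this only mildly. The forecaster argued that the ethoxy group would push that empty orbital up. It thought the ylide and the ethoxy alkyne would be a mismatched pair of electron-rich partners. The forecaster concluded that the 4-methoxyphenyl member should have the lower barrier. It also expected a definite gap between the two.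

Now the energies. Unless something else is named, barriers are counted from the separated molecules and given in electronic energy, in the gas phase, at ωB97M-V/def2-TZVP//B3LYP-D3(BJ)/def2-SVP. Turning to the order of the two barriers: the blind forecast that the 4-methoxyphenyl member would have the lower barrier does not hold: the barrier in electronic energy above the separated molecules at ωB97M-V/def2-TZVP//B3LYP-D3(BJ)/def2-SVP in the gas phase for the 4-methoxyphenyl member, 2.2 kcal/mol, is higher than that for the ethoxy member, 1.0 kcal/mol. The blind forecast of 3.0 kcal/mol for the gap by which the 4-methoxyphenyl member would lie below the other, both barriers taken in electronic energy above the separated molecules at ωB97M-V/def2-TZVP//B3LYP-D3(BJ)/def2-SVP in the gas phase, came out 4.2 kcal/mol too large. Stated from one member to the other, the barrier in electronic energy above the separated molecules at ωB97M-V/def2-TZVP//B3LYP-D3(BJ)/def2-SVP in the gas phase of the ethoxy member lies 1.2 kcal/mol below that of the 4-methoxyphenyl member.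

I go to the saddle points, bond by bond. Bond orders are Wiberg bond orders in the IAO basis, at B3LYP-D3(BJ)/def2-SVP. The transition state is early in both members, and the mean share of their change in bond order that the two forming bonds have made at the transition state of the 4-methoxyphenyl member, 18%, and that at the transition state of the ethoxy member, 15%, are about the same.

The varied group stands on C1. The bond to ask about next is C3-C1. C3-C1 at the transition state of the ethoxy member, 2.44 Å, is shorter than that bond at the transition state of the 4-methoxyphenyl member, 2.60 Å. The other new bond is C2-C6, at the hydrogen-bearing end of the alkyne. C2-C6 at the transition state of the 4-methoxyphenyl member, 2.43 Å, is shorter than that bond at the transition state of the ethoxy member, 2.71 Å. Inside each member I now compare the two distances. C3-C1 at the transition state of the 4-methoxyphenyl member, 2.60 Å, is longer than C2-C6, 2.43 Å. C2-C6 at the transition state of the ethoxy member, 2.71 Å, is longer than C3-C1, 2.44 Å. Staying with that member, C3-C1 and C2-C6 are about equally far along at the transition state of the ethoxy member.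

How evenly do the two bonds change? The synchronicity at the transition state of the 4-methoxyphenyl member, 0.84, is smaller than that at the transition state of the ethoxy member, 0.90. Where does the step end? The reaction energy in electronic energy between the separate, relaxed molecules of the two sides at ωB97M-V/def2-TZVP//B3LYP-D3(BJ)/def2-SVP in the gas phase for the 4-methoxyphenyl member, -87.0 kcal/mol, is higher than that for the ethoxy member, -97.6 kcal/mol. One further pair of barriers remains. The barrier in electronic energy above the separated molecules at B3LYP-D3(BJ)/def2-SVP in the gas phase for the 4-methoxyphenyl member, -0.1 kcal/mol, and that for the ethoxy member, -0.3 kcal/mol, are about the same.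

Does the C3-C1 distance at the transition state go along with the barrier here?

In this pair the lower barrier in electronic energy above the separated molecules at ωB97M-V/def2-TZVP//B3LYP-D3(BJ)/def2-SVP in the gas phase goes with the shorter C3-C1 distance at the transition state.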